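On seeing the two structures, the forecaster thought of a pairing that should react easily. It reasoned that the trifluoromethyl ketone would pull the empty orbital of the alkene down and would leave the unsubstituted end of that alkene as its most reactive carbon. The methyl group on the five-membered ring was expected to push the filled orbital of the diene up. The forecaster concluded that the climb to the saddle point should be an easy one for a thermal cycloaddition.

On the two new bonds the forecaster reasoned from the substituents. The bond between the two unsubstituted ends was expected to run ahead and to be the shorter one at the saddle point. The bond between the methyl-bearing carbon and the ketone-bearing carbon should, the forecaster argued, trail and stay longer. The forecaster reasoned that a reaction releasing so much energy should reach its saddle point early, with the new bonds still long.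

What has to be known before any of this can be tested? To begin with, who is who: partner A is `C[C:2]1=[CH:7][CH:9]=[CH:3]C1`, which bears C2, C3, C7 and C9, and partner B is `[CH2:1]=[CH:4]C(=O)C(F)(F)F`, which bears C1 and C4. As drawn, C2-C4 forms and C3-C1 forms, and the reacting atoms make a ring of six atoms at an endo transition state, with the ketone's carbonyl group s-cis to the C1-C4 double bond.

How long is the bond at the substituted carbons? The optimised saddle point has a C2-C4 distance of 2.77 Å at the transition state. The forecast of 2.52 Å for C2-C4 was 0.25 Å too short. And the bond at the unsubstituted ends? There the geometry shows a C3-C1 distance of 2.02 Å. On that second distance, the forecast of 2.10 Å for C3-C1 was 0.08 Å too long, which counts as a hit.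

A length alone does not say how far a bond has come, and a measure is needed: the bond orders are of Wiberg's kind, in the IAO basis and the charges are IAO charges, at B3LYP-D3(BJ)/def2-SVP. By that measure C3-C1 has made 47% of its change in bond order at the transition state, while C2-C4 has made 13% of its change in bond order. What does the motion across the saddle consist of? The mode is a single imaginary frequency of 415i cm-1, and of the stretching of the two forming bonds in the imaginary mode, C3-C1 makes up 94%. Is there a stop between the two closures? In the calculation the path runs in two stages through a single transition state, with no minimum between them. Where on the path does the saddle lie? On average the two forming bonds stand at 30% of their change in bond order at the transition state. The blind forecast that the transition state would be early holds: the saddle point is early.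

Which way does charge move between the two molecules? The orbital energies come in here: the gap from the HOMO of partner A to the LUMO of partner B at B3LYP-D3(BJ)/def2-SVP, 3.1 eV, is smaller than the gap from the HOMO of partner B to the LUMO of partner A at B3LYP-D3(BJ)/def2-SVP, 7.4 eV. At the saddle point, partner A has given up 0.26 e of charge at the transition state.

How high is the climb? A convention must be fixed before that can be asked: unless something else is named, an energy here is an electronic energy at ωB97X-D/def2-SVP on geometries from B3LYP-D3(BJ)/def2-SVP in the gas phase, and a barrier is counted from the separated molecules. How does the height depend on the method? On one set of geometries, the climb can be compared across methods: with the saddle point and the minima on both sides kept as optimised at B3LYP-D3(BJ)/def2-SVP, the barrier in electronic energy above the separated molecules in the gas phase comes to -2.0 kcal/mol at B3LYP-D3(BJ)/def2-SVP, 1.0 kcal/mol at M06-2X/6-31G(d), 4.3 kcal/mol at M06-2X/def2-TZVP, 4.0 kcal/mol at ωB97X-D/6-311+G(d,p) and 2.4 kcal/mol at ωB97X-D/def2-SVP. For the height itself, the blind forecast of 10.5 kcal/mol for the barrier in electronic energy above the separated molecules at ωB97X-D/def2-SVP//B3LYP-D3(BJ)/def2-SVP in the gas phase was 8.1 kcal/mol too high.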